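The reaction as drawn for the phenyl member is `c1ccc([C:9]#[N+:1][S-:2])cc1.CS[C:4]#[C:6]C>>CS[c:4]1[c:9](-c2ccccc2)[n:1][s:2][c:6]1C`. In `[S-:2][N+:1]#[C:9]c1ccccc1`, C9 bears the aryl ring and is triply bonded to N1, and N1 is joined to the terminal sulfur S2, with a formal plus charge on N1 and a formal minus charge on S2. In `C[C:6]#[C:4]SC`, the triple bond joins C4 and C6; C4 bears the methylthio group and C6 a methyl group. Two bonds form in this step, C9-C4 and S2-C6, and each links one end of the carbon-nitrogen-sulfur unit to one end of the alkyne. The product `CSc1c(-c2ccccc2)nsc1C` contains a five-membered ring of three carbons, one nitrogen and one sulfur, with the aryl ring, the methylthio group and the methyl group on its carbons.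

All four members share the alkyne and both forming bonds. What differs is the aryl ring on C9, and C9 is itself a reacting atom. The phenyl member `[S-:2][N+:1]#[C:9]c1ccccc1` has no halogen on that ring. Two members carry one halogen: in `Fc1ccccc1[C:9]#[N+:1][S-:2]` a fluorine stands on the ring carbon next to the one bonded to C9, and in `[S-:2][N+:1]#[C:9]c1ccc(Cl)cc1` a chlorine stands on the ring carbon opposite it. In `Fc1c(F)c(F)c([C:9]#[N+:1][S-:2])c(F)c1F` all five free ring positions bear fluorine. Only the 2-fluorophenyl and pentafluorophenyl rings have a fluorine beside the carbon bonded to C9.

From these structures alone, a forecaster could rank the four barriers. The forecaster reasoned that the methylthio group would make the alkyne a good donor toward the sulfur-bearing partner. The forecaster thought that the decisive orbital pairing would be the filled alkyne orbital with the empty orbital of that partner. Any pull of electron density out of that partner should lower the empty orbital and should lower the barrier. The phenyl member was therefore expected to have the highest barrier. The forecaster judged that five fluorines would make the pentafluorophenyl ring the strongest acceptor and would give the lowest barrier. The 4-chlorophenyl member should fall clearly below the phenyl member but well above the pentafluorophenyl member. The forecaster reasoned that the fluorine of the 2-fluorophenyl ring would help through its inductive pull close to C9. Its lone pairs near the methylthio sulfur should erode part of that gain as C9-C4 forms. The 2-fluorophenyl member was expected just above the 4-chlorophenyl member and still below the phenyl member.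

One convention covers the energies that come next: unless something else is named, barriers are counted from the separated molecules and given in electronic energy, in the gas phase, at ωB97M-V/def2-TZVP//B3LYP-D3(BJ)/def2-SVP. On the four barriers, the blind forecast that the barriers would rise in the order the pentafluorophenyl member, the 4-chlorophenyl member, the 2-fluorophenyl member and the phenyl member holds as far as the calculation tells them apart: in rising order of the barrier in electronic energy above the separated molecules at ωB97M-V/def2-TZVP//B3LYP-D3(BJ)/def2-SVP in the gas phase: the pentafluorophenyl member, 9.1 kcal/mol; the 2-fluorophenyl member, 10.9 kcal/mol, and the 4-chlorophenyl member, 11.0 kcal/mol, and the phenyl member, 11.5 kcal/mol, about the same. Across the series the calculation finds a range of 2.4 kcal/mol between the lowest and the highest value of the barrier in electronic energy above the separated molecules at ωB97M-V/def2-TZVP//B3LYP-D3(BJ)/def2-SVP in the gas phase in the series.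

Which other quantity changes from member to member? Take the reaction energy. The phenyl closure comes with a reaction energy of -84.0 kcal/mol in electronic energy between the separate, relaxed molecules of the two sides at ωB97M-V/def2-TZVP//B3LYP-D3(BJ)/def2-SVP in the gas phase for the phenyl member. The fluorine at the ring carbon beside the attachment point goes with a reaction energy of -85.1 kcal/mol in electronic energy between the separate, relaxed molecules of the two sides at ωB97M-V/def2-TZVP//B3LYP-D3(BJ)/def2-SVP in the gas phase for the 2-fluorophenyl member. The chlorine opposite the attachment point goes with a reaction energy of -85.0 kcal/mol in electronic energy between the separate, relaxed molecules of the two sides at ωB97M-V/def2-TZVP//B3LYP-D3(BJ)/def2-SVP in the gas phase for the 4-chlorophenyl member. The ring bearing five fluorines has a reaction energy of -88.9 kcal/mol in electronic energy between the separate, relaxed molecules of the two sides at ωB97M-V/def2-TZVP//B3LYP-D3(BJ)/def2-SVP in the gas phase for the pentafluorophenyl member.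

Now the saddle points themselves. By bond order is meant the Wiberg bond order in the IAO basis, by charge the IAO charge, at B3LYP-D3(BJ)/def2-SVP. How far has the ring closure come there? The transition state is early in all four members. On average the two forming bonds stand at 19% of their change in bond order at the transition state of the phenyl member, and on average the two forming bonds stand at 19% of their change in bond order at the transition state of the pentafluorophenyl member. For the pair with one halogen, on average the two forming bonds stand at 19% of their change in bond order at the transition state of the 2-fluorophenyl member, and on average the two forming bonds stand at 19% of their change in bond order at the transition state of the 4-chlorophenyl member.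

How evenly do the two forming bonds change? S2-C6 and C9-C4 are about equally far along at the transition state of the phenyl member, and S2-C6 and C9-C4 are about equally far along at the transition state of the pentafluorophenyl member. The synchronicity appears as a synchronicity of 0.93 at the transition state of the phenyl member, a synchronicity of 0.94 at the transition state of the 2-fluorophenyl member and a synchronicity of 0.94 at the transition state of the 4-chlorophenyl member. The remaining case has a synchronicity of 0.96 at the transition state of the pentafluorophenyl member.

A final question concerns the terminal sulfur. The calculation assigns a charge of 0.02 e on S2 at the transition state of the phenyl member, a charge of 0.03 e on S2 at the transition state of the 2-fluorophenyl member and a charge of 0.03 e on S2 at the transition state of the 4-chlorophenyl member. The same atom carries a charge of 0.05 e on S2 at the transition state of the pentafluorophenyl member.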